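`CC(C)(C)/[CH:2]=[CH:9]/[CH2:3][O:5][C:7](C)=[NH:1]`

N1-C2 has to form and O5-C3 has to break, and I read both off `CC(C)(C)/[CH:2]=[CH:9]/[CH2:3][O:5][C:7](C)=[NH:1]>>CC(C)(C)[C@H:2]([NH:1][C:7](C)=[O:5])[CH:9]=[CH2:3]`. I trace the chain of atoms. N1 is doubly bonded to C7. C7 carries a methyl group and O5. O5 is bonded to the methylene carbon C3. C3 is joined to C9, and C9 is doubly bonded to C2, which bears the tert-butyl group. That chain runs through six atoms, so the new bond joins its two ends.

The drawing changes other bonds too. C7-O5 rises to a double bond. N1-C7 drops to a single bond. C3-C9 rises to a double bond. C9-C2 drops to a single bond. The product carries N1 on C2, and C3 is now the terminal methylene of a vinyl group. I treat all of this as one step.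

The step drawn here, read from left to right, is a [3,3]-sigmatropic rearrangement of an allylic imidate to an amide (the Overman type).

At the saddle point the reacting atoms form a ring of six atoms, in a chair. I work with one set of structures: the saddle point and the minima on both sides were optimised at B3LYP-D3(BJ)/def2-SVP in gas phase. Every other level is a single point on those structures. I have three questions. How high is the barrier at the geometry's own level? What does each other level give? How far does each one stand from the geometry's own number?

Here the level is B3LYP-D3(BJ)/def2-SVP in the gas phase, energies are told in electronic energy and a barrier is measured from the reactant at its lowest located minimum, save where something else is named. I start with the geometry's own level. The calculation gives a barrier of 35.2 kcal/mol at B3LYP-D3(BJ)/def2-SVP in the gas phase, in electronic energy, above the reactant at its lowest located minimum. Now I swap the basis set and keep the functional. The swap brings a barrier of 34.3 kcal/mol at B3LYP-D3(BJ)/6-31G(d)//B3LYP-D3(BJ)/def2-SVP in the gas phase, in electronic energy, above the reactant at its lowest located minimum. Next I stay with that basis set and strip the dispersion term from the level. Here I write down a barrier of 38.0 kcal/mol at B3LYP/6-31G(d)//B3LYP-D3(BJ)/def2-SVP in the gas phase, in electronic energy, above the reactant at its lowest located minimum. Then I go back to the basis set of the geometry and change the functional. The new functional yields a barrier of 38.4 kcal/mol at PBE0-D3(BJ)/def2-SVP//B3LYP-D3(BJ)/def2-SVP in the gas phase, in electronic energy, above the reactant at its lowest located minimum.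

Now the reaction energies, in the same order. I start from a reaction energy of -17.8 kcal/mol at B3LYP-D3(BJ)/def2-SVP in the gas phase, in electronic energy, between the reactant and the product, each at its lowest located minimum. With the other basis set I note a reaction energy of -15.9 kcal/mol at B3LYP-D3(BJ)/6-31G(d)//B3LYP-D3(BJ)/def2-SVP in the gas phase, in electronic energy, between the reactant and the product, each at its lowest located minimum. The stripped level has a reaction energy of -13.3 kcal/mol at B3LYP/6-31G(d)//B3LYP-D3(BJ)/def2-SVP in the gas phase, in electronic energy, between the reactant and the product, each at its lowest located minimum. The other functional has a reaction energy of -18.9 kcal/mol at PBE0-D3(BJ)/def2-SVP//B3LYP-D3(BJ)/def2-SVP in the gas phase, in electronic energy, between the reactant and the product, each at its lowest located minimum.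

That leaves my third question, and I take the barriers one by one in the order I used. Going from B3LYP-D3(BJ)/def2-SVP to B3LYP-D3(BJ)/6-31G(d)//B3LYP-D3(BJ)/def2-SVP, in electronic energy in the gas phase, moves the barrier, counted from the reactant at its lowest located minimum, by 0.9 kcal/mol: the two values count as about the same. On to the stripped level: going from B3LYP-D3(BJ)/def2-SVP to B3LYP/6-31G(d)//B3LYP-D3(BJ)/def2-SVP, in electronic energy in the gas phase, raises the barrier, counted from the reactant at its lowest located minimum, by 2.8 kcal/mol. Finally, going from B3LYP-D3(BJ)/def2-SVP to PBE0-D3(BJ)/def2-SVP//B3LYP-D3(BJ)/def2-SVP, in electronic energy in the gas phase, raises the barrier, counted from the reactant at its lowest located minimum, by 3.2 kcal/mol.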